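Look at the step as drawn and read off what sits at the reacting atoms: `CCCc1cc[c:3]([O:1][C:9](OC)=[S:7])cc1>>CCCc1cc[c:3]([S:7][C:9](OC)=[O:1])cc1`.

As drawn, from left to right, this step is a 1,3 shift of an aryl group from oxygen to sulfur in O-aryl thiono compounds.

What sits on C3? C3 is a carbon of a benzene ring, the propyl group stands para to it, and the two ring neighbours of C3 each carry a hydrogen. On the left you have a thionocarbonate. C3 carries O1, and O1 is singly bonded to C9. What else does C9 carry? It has a methoxy group, bound through its oxygen, and S7, bound through a double bond. S7 has no other partner in this molecule. On the right you have a thiocarbonate with a carbonyl group, an isomer of the left-hand molecule. Here C3 carries S7, S7 is singly bonded to C9, and C9 is doubly bonded to O1, which has no other partner. Which bonds are new and which are gone? C3-S7 is the new bond, and C3-O1 is lost. Between the same atoms of the central unit, O1-C9 rises to a double bond, and C9-S7 drops to a single bond.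

Both levels are run on one set of geometries, from B3LYP-D3(BJ)/def2-SVP; a reaction energy is the difference between the reactant and the product, each at its lowest located minimum; electronic energies in the gas phase are used throughout. This step's reaction energy reads -13.3 kcal/mol at B3LYP-D3(BJ)/def2-SVP and -16.1 kcal/mol at B3LYP-D3(BJ)/def2-TZVP; that is a shift of -2.8 kcal/mol. Over 253 counted steps of this class, the shift has its median at -2.4 kcal/mol; -2.9 kcal/mol to -2.2 kcal/mol holds eight of ten; this step is among those counted and lies inside that span. For a further step in this class, the class's rule gives that step's reaction energy at B3LYP-D3(BJ)/def2-TZVP as the one at B3LYP-D3(BJ)/def2-SVP less 2.4 kcal/mol; 0.5 kcal/mol is the margin, as far as that span reaches from the median; that margin is on the change of level alone. This step by the rule: -13.3 kcal/mol less 2.4 kcal/mol comes to -15.7 kcal/mol, against -16.1 kcal/mol at B3LYP-D3(BJ)/def2-TZVP; the difference, 0.4 kcal/mol, is inside the margin; the rule aside, 2.8 kcal/mol separates the value at B3LYP-D3(BJ)/def2-SVP from the value at B3LYP-D3(BJ)/def2-TZVP.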